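I begin with what the forecaster had. It saw the structures, the bonds that change, the level and the medium. It saw no number of the calculation. I take the same seat and pull the structures apart before I touch any energy.

The reaction as drawn is `Fc1cccc([C:10]([CH:8]=[C:3]=[O:6])=[O:5])c1.C[C:1]#[CH:9]>>C[c:1]1[o:5][c:10](-c2cccc(F)c2)[cH:8][c:3](=[O:6])[cH:9]1`. The step drawn here, read from left to right, is a [4+2] cycloaddition of an alpha-oxoketene with an alkyne to a 4H-pyran-4-one. Here partner A is `[O:6]=[C:3]=[CH:8][C:10](=[O:5])c1cccc(F)c1`, which bears C3, O5, O6, C8 and C10, and partner B is `[CH:9]#[C:1]C`, which bears C1 and C9.

I read the drawing atom by atom. C10 carries the aryl ring and the carbonyl oxygen O5. C8 links C10 to the ketene carbon C3, and C3 carries O6. In partner B, C9 is the terminal alkyne carbon and C1 carries the methyl group. Two bonds form, O5-C1 and C3-C9. In the product the new ring holds O5, C10, C8, C3, C9 and C1.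

Now I follow the forecaster. It reasoned that C3 should be strongly electrophilic. The forecaster argued that the cumulated oxygen and the conjugated acyl group would make it so. The forecaster reasoned that C9 should be the nucleophilic end of partner B. It thought the methyl group would tolerate the charge building on C1. The forecaster concluded that C9 attacking C3 would be the dominant interaction. It expected C3-C9 to be partly made at the transition state. It expected O5-C1 to trail that bond and to stay long. The forecaster judged partner B unactivated, and it reasoned that this should hold the barrier up. The forecaster thought the driving force toward the conjugated product would be large. It concluded that a strongly exothermic outcome would place the transition state early.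

I turn to the calculation. The optimised saddle point has a single imaginary frequency of 416i cm-1. I look at the bond to the ketene carbon. The structure holds C3-C9 measuring 1.97 Å at the transition state. The forecast of 2.05 Å for C3-C9 was 0.08 Å too long, which counts as a hit. At the oxygen end I find O5-C1 measuring 2.35 Å. The forecast of 2.65 Å for O5-C1 was 0.30 Å too long. Down the path come C3-C9 measuring 1.47 Å at the product end of the path and O5-C1 measuring 1.36 Å.

Energies are next, and energies are given in electronic energy at ωB97M-V/def2-TZVP//B3LYP-D3(BJ)/def2-SVP in the gas phase, unless something else is named, and a barrier is counted from the separated molecules. The step as a whole delivers a reaction energy in electronic energy between the separate, relaxed molecules of the two sides at ωB97M-V/def2-TZVP//B3LYP-D3(BJ)/def2-SVP in the gas phase that comes to -57.7 kcal/mol. What does the climb cost each partner? The 19.5 kcal/mol of electronic energy to distort partner A, the 8.9 kcal/mol of electronic energy to distort partner B and the electronic interaction energy of -16.5 kcal/mol between them add up to the barrier of 11.9 kcal/mol in electronic energy above the separated molecules at B3LYP-D3(BJ)/def2-SVP in the gas phase. How high is the pass? On the geometries optimised at B3LYP-D3(BJ)/def2-SVP, the saddle point's and those of the minima on both sides, the barrier in electronic energy above the separated molecules in the gas phase comes to 11.9 kcal/mol at B3LYP-D3(BJ)/def2-SVP, 10.0 kcal/mol at B3LYP-D3(BJ)/6-31G(d), 18.9 kcal/mol at M06-2X/6-311+G(d,p), 18.9 kcal/mol at ωB97X-D/6-311+G(d,p) and 19.4 kcal/mol at ωB97M-V/def2-TZVP. The blind forecast of 21.0 kcal/mol for the barrier in electronic energy above the separated molecules at ωB97M-V/def2-TZVP//B3LYP-D3(BJ)/def2-SVP in the gas phase was 1.6 kcal/mol too high, which counts as a hit.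

I move on to the frontier orbitals. The gap from the HOMO of partner B to the LUMO of partner A at B3LYP-D3(BJ)/def2-SVP, 5.2 eV, is smaller than the gap from the HOMO of partner A to the LUMO of partner B at B3LYP-D3(BJ)/def2-SVP, 8.4 eV. One convention is needed before I go on: charges are IAO charges and bond orders are Wiberg bond orders in the IAO basis, at B3LYP-D3(BJ)/def2-SVP. For the charge, partner A has taken up 0.23 e of charge at the transition state.

How far have the bonds come? The saddle point shows C3-C9 with a bond order of 0.40 at the transition state and O5-C1 with a bond order of 0.11. In partner A I read C10-C8 with a bond order of 1.21, C8-C3 with a bond order of 1.43 and O6-C3 with a bond order of 1.90. C3-C9 has covered 37% of the way to its product bond order, and O5-C1 has covered 11% of the way to its product bond order. The imaginary mode gives its own measure: C3-C9 makes up 83% of the stretching of the two forming bonds in the imaginary mode. C3-C9 is further along than O5-C1 at the transition state. Along the path the bonds change in one stage. The two forming bonds have made 24% of their change in bond order on average at the transition state. The blind forecast that the transition state would be early holds: the saddle point is early.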